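`[CH:7]#[N+:1][S-:2].CC[C:8](C(C)(C)C)=[O:4]`

On the carbonyl carbon C8 of the ketone `CC[C:8](=[O:4])C(C)(C)C` sit an ethyl group and a tert-butyl group, and O4 is doubly bonded to the same carbon; the partner `[CH:7]#[N+:1][S-:2]` carries one hydrogen on its terminal carbon C7, while its terminal sulfur S2 is unsubstituted. The step is written `[CH:7]#[N+:1][S-:2].CC[C:8](C(C)(C)C)=[O:4]>>CC[C@:8]1(C(C)(C)C)[S:2][N:1]=[CH:7][O:4]1`. As drawn, from left to right, this step is a 1,3-dipolar cycloaddition of a nitrile sulfide to a carbonyl group.

The nitrile sulfide is a chain of three heavy atoms: C7, N1 and S2. C7 and N1 share a triple bond as drawn, and a single bond joins N1 to S2. N1 carries the formal positive charge and S2 the formal negative charge. The ketone is neutral, and C8 bears three substituents: O4, the methylene carbon of the ethyl group and the quaternary carbon of the tert-butyl group. C8 has no hydrogen. The bonds inside the ethyl and tert-butyl groups stay as drawn.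

Two bonds form, and each end of the nitrile sulfide gains one new partner from the carbonyl group. C7-O4 forms between the terminal carbon and the carbonyl oxygen. S2-C8 forms between the terminal sulfur and the carbonyl carbon. O4-C8 drops to a single bond. C7-N1, a triple bond in the reactant, is a double bond in the product. The N1-S2 bond remains a single bond, and both formal charges are gone.

The product `CC[C@@:8]1(C(C)(C)C)[O:4][CH:7]=[N:1][S:2]1` is a neutral ring of five atoms. C7 now bears its hydrogen, O4 and N1, and C8 now bears four different substituents: O4, S2, the ethyl group and the tert-butyl group. C8 is a stereocentre, drawn as one configuration.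

Geometries from B3LYP-D3(BJ)/def2-SVP; on them electronic energies in the gas phase, barriers from the separated molecules. The barrier of this step: 3.1 kcal/mol at B3LYP-D3(BJ)/def2-SVP; 6.5 kcal/mol at B3LYP-D3(BJ)/def2-TZVP; the move, +3.4 kcal/mol. That move has a median of +3.3 kcal/mol in its class (35 steps computed alike) and runs from +2.2 kcal/mol to +4.2 kcal/mol in eight of ten: this step lies inside that span. For a next step of this class computed alike: add the class's median to the barrier at B3LYP-D3(BJ)/def2-SVP and allow for 1.1 kcal/mol: in eight of ten or more of these steps the sum lay that near the barrier at B3LYP-D3(BJ)/def2-TZVP. For this step the sum is 6.4 kcal/mol and the barrier at B3LYP-D3(BJ)/def2-TZVP 6.5 kcal/mol: 0.1 kcal/mol apart, within the allowance; taken as it is, the barrier at B3LYP-D3(BJ)/def2-SVP misses that at B3LYP-D3(BJ)/def2-TZVP by 3.4 kcal/mol; this step is one of the 35 steps counted.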